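`CC(=O)[N-:8]/[N+:5](C)=[N:7]/C.C1CC1[CH:2]=[CH2:6]`

Right, the bonds. N7-C6 has to form, and N8-C2 has to form. N7-N5 drops to a single bond. C6-C2 drops to a single bond. Nothing has to break outright as drawn. That is my list, and I hold on to it.

The reaction as drawn is `CC(=O)[N-:8]/[N+:5](C)=[N:7]/C.C1CC1[CH:2]=[CH2:6]>>CC(=O)[N:8]1[N:5](C)[N:7](C)[CH2:6][C@@H:2]1C1CC1`. I read the left partner atom by atom. N8 carries the acetyl group and the formal negative charge. N5 is the central nitrogen; it carries a methyl group and the formal positive charge. N7 carries the other methyl group and is joined to N5 by the double bond. Now the right partner. C2 carries the cyclopropyl ring, and C6 is the methylene end of the double bond. So the labels fix the pairing: N7, with its methyl group, goes to the methylene end C6, and N8, with its acetyl group, goes to C2.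

The product holds a new five-membered ring. I walk round it: N8, N5, N7, C6, C2, and back to N8. The cyclopropyl ring stays intact, and the acetyl group stays on N8. C2 is a stereocentre in the product as drawn. As drawn, from left to right, this step is a 1,3-dipolar cycloaddition of an azimine to an alkene.

The drawing stops there. From here on I go by the calculation. Energies need a convention: the level is B3LYP-D3(BJ)/def2-SVP in the gas phase and the energies are given in electronic energy, unless something else is named; a barrier is counted from the complex of the two partners. This step's numbers are for its exo transition state. Bonds need one too: the bond orders are of Wiberg's kind, in the IAO basis and the charges are IAO charges.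

My eye goes to N7-C6 and N8-C2. At 3% of the stretch of the path in which the bonds change the electronic energy at B3LYP-D3(BJ)/def2-SVP in the gas phase is 4.6 kcal/mol above the complex of the two partners, with N7-C6 at 2.69 Å (bond order 0.06), N8-C2 at 2.66 Å (0.05).

Where does the transition state lie? The transition state lies at 51% of the stretch of the path in which the bonds change. How far have the bond changes come there? Judged by how far the bond changes have come, the transition state is early. How high is it? The calculation gives a barrier of 12.9 kcal/mol in electronic energy above the complex of the two partners at B3LYP-D3(BJ)/def2-SVP in the gas phase. Beside it stands a barrier of 17.8 kcal/mol in electronic energy above the complex of the two partners at ωB97M-V/def2-TZVP//B3LYP-D3(BJ)/def2-SVP in the gas phase.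

How many stages does the path have? The path runs in one stage. Do N7-C6 and N8-C2 change together or one after the other? N7-C6 is half changed at 55% of the stretch of the path in which the bonds change, and N8-C2 is half changed at 64% of that stretch.

I go back to N7-C6 and N8-C2 at the saddle point. At 51% of the stretch of the path in which the bonds change the electronic energy at B3LYP-D3(BJ)/def2-SVP in the gas phase is 12.9 kcal/mol above the complex of the two partners, with N7-C6 at 2.05 Å (bond order 0.43), N8-C2 at 2.20 Å (0.32). The point at 51% of that stretch is not the path's end: its energy stands 42.2 kcal/mol above the minimum at the product end of the path. The step has a reaction energy of -29.3 kcal/mol in electronic energy between the minima at the two ends of the path at B3LYP-D3(BJ)/def2-SVP in the gas phase.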